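`C[Si](C)(C)C[C@@H:3]1[CH:7]=[CH:1][S:8]1`

Groups first: C3 carries a trimethylsilylmethyl group and one hydrogen, its ring neighbours are S8 and C7, and C7 and C1 each bear a single hydrogen. The reaction as drawn: `C[Si](C)(C)C[C@@H:3]1[CH:7]=[CH:1][S:8]1>>C[Si](C)(C)C/[CH:3]=[CH:7]/[CH:1]=[S:8]`. The step drawn here, read from left to right, is a four-electron ring opening of a 2H-thiete. The reactant is a four-membered ring of C3, C7, C1 and S8, with its carbon-carbon double bond between C7 and C1, and C3 is a stereocentre. S8-C3 breaks, which opens the ring. S8-C1 rises to a double bond, C1-C7 drops to a single bond, and C7-C3 rises to a double bond. New in the product: an open chain ending in a thioaldehyde, S8 bound to C1 alone, and C3 now an alkene carbon, the new double bond drawn E. On geometries from B3LYP-D3(BJ)/def2-SVP throughout: electronic energies in the gas phase, with barriers from the reactant at its lowest located minimum. At B3LYP-D3(BJ)/def2-SVP this step's barrier is 13.2 kcal/mol, at B3LYP-D3(BJ)/def2-TZVP 13.5 kcal/mol: a move by +0.3 kcal/mol. The median move among 106 steps of its class computed alike is 0.0 kcal/mol; eight of ten of those steps lie between -0.3 kcal/mol and +0.6 kcal/mol: this step lies inside that span. A small median move, 0.0 kcal/mol: the allowance is what to mind; what carries over to a next step computed alike is the barrier at B3LYP-D3(BJ)/def2-SVP plus the class's median, with an allowance of 0.6 kcal/mol, as an estimate of the barrier at B3LYP-D3(BJ)/def2-TZVP: it held in eight of ten or more of these steps. By themselves this step's two barriers differ by 0.3 kcal/mol; with the median added the sum reads 13.2 kcal/mol and misses by 0.3 kcal/mol: within the allowance. The 106 steps counted include this step.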